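`CO[C:3]1=[C:7](OC)[C@H:5](C(C)C)[C:9]1=O`

Two methoxy groups sit on the ring double bond, one on C3 and one on C7. C5, next to C7, carries an isopropyl group and a single hydrogen, and it is the one saturated carbon in the ring. C9 is the carbonyl carbon, bonded to C5 on one side and to C3 on the other. The reactant is a four-membered ring.

Drawn out with its labels, the step to read is `CO[C:3]1=[C:7](OC)[C@H:5](C(C)C)[C:9]1=O>>CO[C:3](/[C:7](OC)=[CH:5]/C(C)C)=[C:9]=O`. The step drawn here, read from left to right, is an electrocyclic ring opening of a cyclobutenone to a vinylketene.

Now go through the drawing atom by atom, as you would with any scheme on a whiteboard. C9-C5 breaks, and the ring is gone with it: the drawing on the right is an open chain. C9-C3 rises to a double bond, so C9 ends with two double bonds, one to its oxygen and one to C3. C7-C5 rises to a double bond, and C5 keeps its isopropyl group and its hydrogen. C3-C7 drops to a single bond. Both methoxy groups stay where they were, on C3 and C7. All the bonds named here join ring carbons.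

That leaves three things the drawing cannot tell me. Does the path stop anywhere between its two ends? Where along it does the transition state stand, and how far has C9-C5 gone there? How high is the climb, and where does the product end stand against the reactant end?

For everything below, energies are given in electronic energy at B3LYP-D3(BJ)/def2-SVP in the gas phase, unless something else is named, and a barrier is counted from the minimum at the reactant end of the path. For the bonds, bond orders are Wiberg bond orders in the IAO basis.

The bond to watch is the one that breaks, C9-C5. Take a look at it close to the reactant end of the path. At 2% of the stretch of the path in which the bonds change the electronic energy at B3LYP-D3(BJ)/def2-SVP in the gas phase is 11.9 kcal/mol above the minimum at the reactant end of the path, with C9-C5 at 1.63 Å (bond order 0.85).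

As for a stop on the way, the path has a single stage.

Now the top of the climb. In the calculation, the transition state lies at 51% of the stretch of the path in which the bonds change, and judged by how far the bond changes have come, the transition state is late. Look at C9-C5 once more at that saddle point. At 51% of the stretch of the path in which the bonds change the electronic energy at B3LYP-D3(BJ)/def2-SVP in the gas phase is 27.6 kcal/mol above the minimum at the reactant end of the path, with C9-C5 at 2.24 Å (bond order 0.34). And where in the stretch does that bond pass the middle of its change? C9-C5 reaches half of its change at 44% of the stretch of the path in which the bonds change.

For the height of the top, the step has a barrier in electronic energy above the minimum at the reactant end of the path at B3LYP-D3(BJ)/def2-SVP in the gas phase that comes to 27.6 kcal/mol, and beside it stands a barrier in electronic energy above the minimum at the reactant end of the path at ωB97M-V/def2-TZVP//B3LYP-D3(BJ)/def2-SVP in the gas phase that comes to 31.1 kcal/mol.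

Over the top, C9-C5 is the bond to read once more, at a point on the product side of the saddle. At 75% of the stretch of the path in which the bonds change the electronic energy at B3LYP-D3(BJ)/def2-SVP in the gas phase is 24.6 kcal/mol above the minimum at the reactant end of the path, with C9-C5 at 2.58 Å (bond order 0.13). The point at 75% of that stretch is not the path's end: its energy stands 5.6 kcal/mol above the minimum at the product end of the path. The step has a reaction energy in electronic energy between the minima at the two ends of the path at B3LYP-D3(BJ)/def2-SVP in the gas phase that comes to 19.0 kcal/mol.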